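What can be read off the drawing, with nothing computed? The reactant `N#CC[C@@H:5]1[CH2:4][CH2:7][C:3]1=O` is a four-membered ring with a carbonyl group in it. C3 is the carbonyl carbon, and its oxygen lies outside the ring. C5 is joined to C3 and bears the cyanomethyl group, whose cyano group stands one carbon away from the ring. C4 and C7 are methylene carbons: C4 is joined to C5, C7 is joined to C3, and C4 and C7 are joined to each other.

Which bonds have to change? The drawn products are `[CH2:4]=[CH:5]CC#N` and `[CH2:7]=[C:3]=O`. To reach them, C7-C4 and C5-C3 break, C7-C3 rises to a double bond, and C4-C5 rises to a double bond. So C5 and C4 end up in the fragment with the cyanomethyl group, and C3 and C7 end up in the fragment with the oxygen. The step drawn here, read from left to right, is a [2+2] cycloreversion of a cyclobutanone to a ketene and an alkene.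

Beyond the drawing, one is left with expectations, and each needs testing. Which of the two bonds should go first? The forecaster reasoned that breaking C5-C3 would leave radical or partial cationic character on C5. It argued that the neighbouring carbon with the cyano group would stabilise that character, but was mistaken to count on the cyano group, which is not conjugated with C5 and would destabilise a positive charge there. The forecaster reasoned that the carbonyl carbon C3 could take up the developing electron density. C7-C4 was thought to lag, on the mistaken premise that it joined two methylenes with nothing to stabilise them; in fact the adjacent carbonyl group can stabilise a radical or negative charge on C7. The forecaster concluded that C5-C3 would change before C7-C4. It pictured a transition state that would be late, past the midpoint for C5-C3. It concluded that the path would run in two stages: C5-C3 would cleave into a diradical-like region, and C7-C4 would then break with no second saddle point. The forecaster thought the step demanding, since two sigma bonds had to be traded for pi bonds. It also guessed a figure for the barrier.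

Four things have to be known now: how high the barrier is, where the transition state lies, in what sequence the two ring bonds go, and how many stages the path has. Heights need a stated reference. Energies are given in electronic energy at B3LYP-D3(BJ)/def2-SVP in the gas phase, unless something else is named, and a barrier is counted from the minimum at the reactant end of the path. The progress of a bond needs a measure too. Bond orders are Wiberg bond orders in the IAO basis.

On the path, the pair to watch is C7-C4 and C5-C3. A point on the climb gives their lengths and orders beside the energy. 25% into the stretch of the path in which the bonds change, the electronic energy at B3LYP-D3(BJ)/def2-SVP in the gas phase stands at 39.7 kcal/mol above the minimum at the reactant end of the path; C7-C4 is 2.16 Å long (bond order 0.75), C5-C3 is 1.56 Å long (0.88).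

How high is the summit itself? The calculation finds a barrier of 52.8 kcal/mol in electronic energy above the minimum at the reactant end of the path at B3LYP-D3(BJ)/def2-SVP in the gas phase. Beside it stands a barrier of 57.1 kcal/mol in electronic energy above the minimum at the reactant end of the path at ωB97M-V/def2-TZVP//B3LYP-D3(BJ)/def2-SVP in the gas phase. On the height, the blind forecast of 55.0 kcal/mol for the barrier in electronic energy above the minimum at the reactant end of the path at B3LYP-D3(BJ)/def2-SVP in the gas phase came out 2.2 kcal/mol too high.

Where on the path does this summit lie? The transition state comes at 55% of the stretch of the path in which the bonds change. The blind forecast that the transition state would be late does not hold: judged by how far the bond changes have come, the transition state is central.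

Which ring bond moves first? A fair test is the midpoint of each bond's change. C7-C4 is half changed at 45% of the stretch of the path in which the bonds change, and C5-C3 is half changed at 61% of that stretch. At the transition state, C7-C4 is further along than C5-C3. Concerning the sequence, the blind forecast that C5-C3 would change before C7-C4 along the path does not hold: along the path C7-C4 changes before C5-C3.

How many stages does the path have? The forecast that the path would run in two stages does not hold: along the path the bonds change in one stage.

How much of the two ring bonds remains further along? The same two distances and orders give the answer. 99% into the stretch of the path in which the bonds change, the electronic energy at B3LYP-D3(BJ)/def2-SVP in the gas phase stands at 36.5 kcal/mol above the minimum at the reactant end of the path; C7-C4 is 2.83 Å long (bond order 0.02), C5-C3 is 2.42 Å long (0.08). The point at 99% of that stretch is not the path's end: its energy stands 11.9 kcal/mol above the minimum at the product end of the path. For the step as drawn, the calculation arrives at a 24.6 kcal/mol reaction energy in electronic energy between the minima at the two ends of the path at B3LYP-D3(BJ)/def2-SVP in the gas phase.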